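What is the barrier of the step `n1n(c(c(C[N:4](C)[C@@H](C)C(O)=O)c1C)C)Cc1ccccc1Cl.[Br:2][CH2:6]c1ccc(F)cc1>>Cc1nn(Cc2ccccc2Cl)c(C)c1C[N@@+:4](C)([C@@H](C)C(=O)O)[CH2:6]c1ccc(F)cc1.[Br-:2]`, and how long are N4-C6 and C6-Br2 at its transition state?

The forecaster reasoned that N4 would attack C6 from the back while bromide left. It reasoned that two neutral molecules would give a pair of ions with nothing to support the growing charge. The forecaster expected a product-like transition state with a stretched carbon-bromine bond. The ring next to C6 should conjugate with that carbon and make the transition state looser. The forecaster judged that the three groups on N4 would raise the barrier and favour a long forming bond. The neighbouring carboxylic acid should also weaken N4 slightly as a nucleophile. The forecaster expected the acid hydrogen to reach back toward the departing bromide and stabilise the transition state. Contact between the aromatic rings should help as well. The forecaster reasoned that the loss of translational and rotational entropy would come on top of the electronic barrier. These two parts should give the free energy barrier. The forecaster expected the forming N4-C6 bond to be clearly longer than a finished bond.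

What happens here is a displacement of halide from an alkyl halide by a tertiary amine. In the drawn reactant, N4 carries a methyl group, the methylene linked to the pyrazole ring and the carbon bearing the carboxylic acid. C6 is the methylene carbon of the fluorobenzyl bromide. Two bonds change: N4-C6 forms and C6-Br2 breaks. In the drawn product, N4 bears a positive charge and bromide stands alone.

Both geometries and energies are those of the neural network potential OrbMol v2. Barriers start from the isolated molecules, in gas-phase free energy (Grimme's treatment of low modes, at 298 K and 1 atm), save where noted.

How high is the step? The computation finds a barrier of 40.1 kcal/mol. The blind forecast of 29.0 kcal/mol for the barrier lay 11.1 kcal/mol too low. The path was traced from one initial conformer.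

Now the geometry of the saddle point. The three reacting atoms have N4-C6-Br2 at 161° at the transition state. GFN2-xTB gave both the charges and the Wiberg bond orders. The two changing bonds there carry a bond order of 0.37 for N4-C6 at the saddle and a bond order of 0.42 for C6-Br2.

Next comes N4-C6, the new bond. In the optimised structures it has N4-C6 at 1.53 Å at the path's end. The saddle point shows N4-C6 at 1.99 Å in the transition structure. The forecast of 2.08 Å for N4-C6 turned out 0.09 Å too long.

Then C6-Br2, the bond that breaks. The reactant side has C6-Br2 measuring 1.96 Å at the reactant end of the path. The saddle point has C6-Br2 at 2.65 Å at the saddle point. The guess of 2.55 Å for C6-Br2 came out 0.10 Å too short. The potential stands in for ωB97M-V with def2-TZVPD.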